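The question is by what path `O=[C:4]1[O:6][CH2:2][CH:5]=[CH:9][C@H:3]1c1ccccn1` falls apart into carbon dioxide and the diene `C=C/C=C\c1ccccn1`, how high the barrier is, and in what order the two breaking bonds change.

C3 carries one hydrogen and a pyridine ring, joined through the carbon next to the ring nitrogen, and it is bonded to the carbonyl carbon C4. C4 is bonded to the ring oxygen O6, and O6 to the methylene carbon C2. C2 is bonded to C5, one end of the carbon-carbon double bond between C5 and C9, and C9 is bonded to C3, which closes the ring. The ring so drawn has six members. Two bonds break, C3-C4 and C2-O6. C4 and O6 leave as carbon dioxide, with O6-C4 rising to a double bond. In the diene, C3-C9 and C5-C2 rise to double bonds, and C9-C5 drops to a single bond.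

The forecaster pictured six electrons shifting round the ring. The forecaster reasoned that this thermal cycloreversion would be allowed by orbital symmetry and would pass through a single transition state. The forecaster expected the cost of the climb to come from two sigma bonds weakening at once, and it expected conjugation of the forming diene with the pyridine ring to ease that cost somewhat. The forecaster reasoned that the pyridine ring on C3 could take up negative or radical character developing at that carbon, and that the carbonyl at C4 with O6 could accept the positive counterpart. It concluded that C3-C4 would loosen ahead of C2-O6, with the allylic carbon-oxygen bond coming along once the pi system had begun to shift. The forecaster judged that the transition state would be central.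

Now the path. What follows is electronic energy at B3LYP-D3(BJ)/def2-SVP in the gas phase wherever nothing else is named, with each barrier counted from the minimum at the reactant end of the path. The bond orders are of Wiberg's kind, in the IAO basis. On the climb, the two ring bonds that break are the ones to watch: at 23% of the stretch of the path in which the bonds change the electronic energy at B3LYP-D3(BJ)/def2-SVP in the gas phase is 26.3 kcal/mol above the minimum at the reactant end of the path, with C3-C4 at 1.60 Å (bond order 0.85), C2-O6 at 1.85 Å (0.70).

The top of the climb comes next. The calculation gives a barrier of 40.4 kcal/mol in electronic energy above the minimum at the reactant end of the path at B3LYP-D3(BJ)/def2-SVP in the gas phase. Beside it stands a barrier of 47.7 kcal/mol in electronic energy above the minimum at the reactant end of the path at ωB97M-V/def2-TZVP//B3LYP-D3(BJ)/def2-SVP in the gas phase. The blind forecast of 38.0 kcal/mol for the barrier in electronic energy above the minimum at the reactant end of the path at B3LYP-D3(BJ)/def2-SVP in the gas phase was 2.4 kcal/mol too low.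

Where along the path does the saddle lie? The transition state comes at 52% of the stretch of the path in which the bonds change. The blind forecast that the transition state would be central holds: judged by how far the bond changes have come, the transition state is central. As for the shape of the profile, the forecast that the path would run in one stage holds: the path runs in one stage.

Now the sequence of the two ring bonds. C2-O6 is half changed at 42% of the stretch of the path in which the bonds change, and C3-C4 is half changed at 57% of that stretch. At the transition state, C2-O6 is further along than C3-C4. The blind forecast that C3-C4 would change before C2-O6 along the path does not hold: along the path C2-O6 changes before C3-C4.

Toward the product end, the atoms of carbon dioxide and of the diene are what to look at: at 98% of the stretch of the path in which the bonds change the electronic energy at B3LYP-D3(BJ)/def2-SVP in the gas phase is 18.2 kcal/mol above the minimum at the reactant end of the path, with C3-C4 at 2.39 Å (bond order 0.08), C2-O6 at 2.43 Å (0.03).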